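Bonds to track in `CC(=O)OC[C@:3]1([O:1]C)[N:9]=[N:4]1>>CC(=O)OC[C:3][O:1]C.[N:9]#[N:4]`: C3-N9 and C3-N4 break, no new bond is drawn to C3, and N9-N4 is a double bond on the left and a triple bond on the right.

As drawn, from left to right, this step is a loss of dinitrogen from a diazirine to a carbene.

The reactant `C[O:1][C:3]1(COC(C)=O)[N:9]=[N:4]1` is small enough to read atom by atom. Its ring is three-membered: C3, N9 and N4. N9 and N4 are joined to each other by the double bond, and each is joined to C3 by a single bond. Neither nitrogen carries a hydrogen or a substituent, so those two single bonds are all that ties them to the rest of the molecule. C3 is the only ring carbon and has four bonds: the two to nitrogen, one to O1 and one to a methylene carbon. It carries no hydrogen. O1 also bears a methyl group, which makes a methoxy group on C3. The methylene carbon is bonded to a second oxygen, part of an acetate ester, with the carbonyl and its methyl group at the end of the chain. The ester keeps all its bonds as drawn, and so does the methyl group on O1. O1-C3 is drawn as a single line on both sides. No formal charge is drawn on any atom of the reaction.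

Breaking C3-N9 and C3-N4 opens the ring and frees `[N:9]#[N:4]`, in which N9 and N4 are bonded only to each other. New in `C[O:1][C:3]COC(C)=O`: C3 bears just O1 and the methylene carbon, two bonds where the reactant had four.

In this class one molecule passes through the saddle point; level, geometries and harmonic frequencies: B3LYP-D3(BJ)/def2-SVP, gas phase; both barriers count from the reactant at its lowest located minimum. Added here is the change in zero-point energy, the energy that a molecule's vibrations keep even at absolute zero. A correction of -2.3 kcal/mol leads from 26.3 kcal/mol in electronic energy to 24.0 kcal/mol with zero-point energy. In the 53 reactions counted for this class the median correction is -2.0 kcal/mol, four in five from -2.4 kcal/mol to -1.7 kcal/mol. What to try on a further reaction of the class: take off 2.0 kcal/mol, allow a margin of 0.4 kcal/mol; at least four cases in five stayed inside that. What the median correction gives here, 24.3 kcal/mol, misses the computed 24.0 kcal/mol by 0.3 kcal/mol: inside the margin.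

How often such an estimate holds was counted on some computed cases of the class; for further cases it may hold less often.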